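Look at what sits on and next to the reacting atoms in this reaction: `C[SiH:2](C)[CH2:1][C:7](c1cc(F)cc(F)c1)=[O:8]>>C[SiH:2](C)[O:8][C:7](c1cc(F)cc(F)c1)=[CH2:1]`.

As drawn, from left to right, this step is a 1,3-shift of a silyl group from carbon to oxygen.

What does the silicon atom carry on the left? Si2 bears two methyl groups and one hydrogen, and its fourth bond runs to C1. And C1? It is a methylene carbon, with two hydrogens, the bond to Si2 and a bond to C7. C7 is the carbonyl carbon of a ketone: it is double-bonded to O8 and also attached to an aryl ring. What does that ring look like? It has six carbons, and two of them carry fluorine. Both fluorines stand meta to the ring carbon joined to C7, and the other three ring positions hold hydrogen. So the reactant is an aryl ketone with a dimethylsilyl group on its alpha carbon.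

Which bonds change on the way across the arrow? Si2-C1 breaks. Si2-O8 forms. C1-C7 rises to a double bond, and C7-O8 drops to a single bond. What about the aryl ring? Its fluorines and hydrogens stand in the same places on both sides as drawn.

What is new on the right? C1 is now a terminal methylene group, double-bonded to C7, and C7 bears that double bond, the aryl ring and O8. O8 now links C7 to Si2, and Si2 keeps its two methyl groups and its hydrogen.

Gas phase, electronic energies, barriers from the reactant at its lowest located minimum; the geometries come from B3LYP-D3(BJ)/def2-SVP. 30.6 kcal/mol at M06-2X/def2-TZVP, 29.9 kcal/mol at ωB97M-V/def2-TZVP: this step's barrier moves by -0.7 kcal/mol between the two. For that change the class's median is -0.6 kcal/mol over 118 steps computed alike; eight of ten lie between -0.9 kcal/mol and -0.4 kcal/mol; this step lies inside that span. What to allow for on a next step of this class computed alike: 0.3 kcal/mol around the barrier at M06-2X/def2-TZVP with the class's median added, as in eight of ten or more of these steps. This step's own sum, 30.0 kcal/mol, misses its barrier at ωB97M-V/def2-TZVP by 0.1 kcal/mol: within the allowance; with nothing added the two barriers lie 0.7 kcal/mol apart; this step is itself among the 118 steps counted.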